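`CC/[CH:1]=[N+:2](/C)[O-:5].COC(=O)[CH:6]=[CH2:7]>>CC[C@@H:1]1[N:2](C)[O:5][C@H:6](C(=O)OC)[CH2:7]1`

`CC/[CH:1]=[N+:2](/C)[O-:5].CCC[CH:6]=[CH2:7]>>CCC[C@@H:6]1[O:5][N:2](C)[C@H:1](CC)[CH2:7]1`

The two reactions drawn here belong to one class: read from left to right, each is a 1,3-dipolar cycloaddition of a nitrone to an alkene.

One group is all that changes between the two drawings: the methoxycarbonyl member has a methoxycarbonyl group on C6, and the propyl member has a propyl group there. C6 is a reacting atom, so the changed group sits directly on a carbon that takes on a new bond. The nitrone is identical in both. Its C1 carries an ethyl group and one hydrogen and is double-bonded to N2; N2 carries a methyl group and O5, with the formal plus charge on N2 and the formal minus charge on O5. The partner is a terminal alkene with its double bond between C6 and C7, and C7 is a plain methylene end. In the methoxycarbonyl member that alkene is the ester methyl acrylate; in the propyl member it is a straight five-carbon alkene. In both reactions two bonds form, C1-C7 and O5-C6, and none is drawn as breaking. C1-N2 drops to a single bond, and so does C7-C6. Each product is a saturated five-membered ring of C1, N2, O5, C6 and C7, an isoxazolidine, with the ethyl group on C1, the methyl group on N2 and the changed group on C6. C1 and C6 are drawn as stereocentres.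

At 1.0 kcal/mol or less a gap counts as too close to call; the two barriers have the same kind of zero: the separated molecules; one set of geometries, from B3LYP-D3(BJ)/def2-SVP, serves both levels; electronic energy and the gas phase apply to every barrier here.

At B3LYP-D3(BJ)/def2-SVP, the methoxycarbonyl member has a barrier of 3.2 kcal/mol and the propyl member one of 8.2 kcal/mol; the methoxycarbonyl member's is the lower by 5.0 kcal/mol.

At B3LYP-D3(BJ)/def2-TZVP the calculation gives 9.2 kcal/mol for the methoxycarbonyl member and 13.1 kcal/mol for the propyl member, a gap of 3.9 kcal/mol with the methoxycarbonyl member as the lower.

With the change of level the methoxycarbonyl member's barrier moves by +6.0 kcal/mol and the propyl member's by +4.9 kcal/mol; the propyl member's barrier less the methoxycarbonyl member's makes a gap of +5.0 kcal/mol before the change and of +3.9 kcal/mol after, a move of 1.1 kcal/mol.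

With 436 pairs of 554 reactions of this class counted, a single barrier moves by a median of 5.5 kcal/mol, the gap of a pair by a median of 0.5 kcal/mol, signs left aside; eight of ten gaps stay within 1.0 kcal/mol; the order that is called at B3LYP-D3(BJ)/def2-SVP, in 321 pairs, stands at B3LYP-D3(BJ)/def2-TZVP in 289, is turned round in 2 and is too close to call in 30; the class's count takes in this pair too.

Should a further pair of this class come up, the gap at B3LYP-D3(BJ)/def2-TZVP is estimated as the gap at B3LYP-D3(BJ)/def2-SVP, plus or minus 1.0 kcal/mol in eight cases of ten; against a gap's 0.5 kcal/mol, a barrier's own median move is 5.5 kcal/mol: twice as much or more; none of these numbers says how accurate either level is.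

Worked on this pair: a move of 1.1 kcal/mol, beyond the allowance of 1.0 kcal/mol; the methoxycarbonyl member has the lower barrier at B3LYP-D3(BJ)/def2-SVP and at B3LYP-D3(BJ)/def2-TZVP alike: the order holds.

How often such an estimate holds was counted on some computed cases of the class; for further cases it may hold less often.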